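`O=[C:7]=[CH:8]F.C1CO[CH:3]=[CH:2]C1`

The forecaster thought first of a ketene adding across the double bond of a cyclic enol ether to give a four-membered ketone fused onto the oxygen ring. It reasoned that additions of this sort would go in one act with the two new bonds unequally developed. The forecaster pictured the central ketene carbon C7 as the electrophilic site that should bond first, with the terminal carbon C8 expected to close the ring afterwards. The forecaster argued that the ring oxygen should make C2 the nucleophilic end of the double bond, while C3 would be the carbon able to carry positive charge. In the forecaster's view the pairing asked about would be a mismatch of polarity, so it reasoned that the transition state could draw only limited help from charge separation. It reasoned that the two bonds should therefore develop more evenly than in the matched pairing, with the bond from C7 still expected to be the tighter contact and the bond from C8 the wider one. The forecaster concluded that the barrier should stand above what ketenes commonly need with enol ethers. The forecaster thought that fluorine should sharpen the ketene's electrophilicity and would compensate in part. Overall it expected a transition state midway between starting materials and product in its bonding.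

Now to the structures themselves. The whole change is `O=[C:7]=[CH:8]F.C1CO[CH:3]=[CH:2]C1>>O=[C:7]1[C@H:8](F)[C@H:2]2CCCO[C@@H:3]12`, and partner A is `O=[C:7]=[CH:8]F`, which bears C7 and C8, and partner B is `[CH:2]1=[CH:3]OCCC1`, which bears C2 and C3. As drawn, C7-C3 forms and C8-C2 forms, closing the four-membered ring, and the product is `O=C1[C@H](F)[C@H]2CCCO[C@@H]12`.

The geometry of the saddle point comes before any energy. The optimised structure has C7-C3 at 1.66 Å at the transition state. For this contact, the forecast of 2.02 Å for C7-C3 is 0.36 Å longer than the calculated value. The other new bond is found as C8-C2 at 2.45 Å. The forecast of 2.50 Å for C8-C2 is 0.05 Å longer than the calculated value and counts as a hit. At the far end both are ordinary single bonds, with C8-C2 at 1.55 Å at the product end of the path and C7-C3 at 1.55 Å.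

How far has the bonding come at that point? A word on the measures used: the bond orders are of Wiberg's kind, in the IAO basis and the charges are IAO charges, at B3LYP-D3(BJ)/def2-SVP. By that count C7-C3 has made 75% of its change in bond order at the transition state, whereas C8-C2 has made 35% of its change in bond order. The former multiple bonds appear as C8-C7 with a bond order of 1.29 and C3-C2 with a bond order of 1.12. Averaged, the two forming bonds have made 55% of their change in bond order on average. As to where the saddle point lies between the two sides, the blind forecast that the transition state would be central holds: the transition state is central.

Electrons move between the fragments as well: partner A has taken up 0.27 e of charge at the transition state. The orbital energies point the same way, because the gap from the HOMO of partner A to the LUMO of partner B at B3LYP-D3(BJ)/def2-SVP, 7.4 eV, is larger than the gap from the HOMO of partner B to the LUMO of partner A at B3LYP-D3(BJ)/def2-SVP, 3.7 eV.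

What remains is the price of getting there. For the convention, energies are given in electronic energy at ωB97M-V/def2-TZVP//B3LYP-D3(BJ)/def2-SVP in the gas phase, unless something else is named, and a barrier is counted from the separated molecules. Splitting the climb into its parts at the level of the geometry, the 34.1 kcal/mol of electronic energy to distort partner A, the 17.2 kcal/mol of electronic energy to distort partner B and the electronic interaction energy of -38.0 kcal/mol between them add up to the barrier of 13.3 kcal/mol in electronic energy above the separated molecules at B3LYP-D3(BJ)/def2-SVP in the gas phase. The product side is reached with a -35.1 kcal/mol reaction energy in electronic energy between the separate, relaxed molecules of the two sides at ωB97M-V/def2-TZVP//B3LYP-D3(BJ)/def2-SVP in the gas phase. With the larger basis the calculation arrives at a barrier of 19.6 kcal/mol in electronic energy above the separated molecules at ωB97M-V/def2-TZVP//B3LYP-D3(BJ)/def2-SVP in the gas phase. On that height, the blind forecast of 22.0 kcal/mol for the barrier in electronic energy above the separated molecules at ωB97M-V/def2-TZVP//B3LYP-D3(BJ)/def2-SVP in the gas phase lies 2.4 kcal/mol over the calculated value.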